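In `CCC[C:8]1=[C:9](C(C)(C)C)[O:3][C:1](=[O:6])[C:10]1=[O:7]>>CCC[C:8]([C:9](C(C)(C)C)=[O:3])=[C:10]=[O:7].[C-:1]#[O+:6]`, two bonds have to break, O3-C1 and C1-C10, and no pair of atoms that stands apart in the reactant ends up bonded. The reactant is a five-membered ring with one oxygen atom in it and two neighbouring carbonyl groups. C1 is joined to O3 and to C10 and carries O6 as its carbonyl oxygen; C10 carries O7 and is joined to C8; C8 bears the propyl chain and is double-bonded to C9, which bears the tert-butyl group and closes the ring through O3. C1 is the one atom common to O3-C1 and C1-C10, so breaking both sets it free with O6, as carbon monoxide. What remains is an open chain. In it O3-C9 rises to a double bond, C10-C8 rises to a double bond and C8-C9 drops to a single bond, which leaves C9 as a ketone carbon and C10 as the central carbon of the ketene unit, with O7 at its end; in the departing carbon monoxide, C1-O6 rises to a triple bond. As drawn, from left to right, this step is a loss of carbon monoxide from a furan-2,3-dione to an alpha-oxoketene.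

The bond orders are of Wiberg's kind, in the IAO basis and the charges are IAO charges. Unless something else is named, an energy here is an electronic energy at B3LYP-D3(BJ)/def2-SVP in the gas phase, and a barrier is counted from the minimum at the reactant end of the path. The atom to watch is C1, at the meeting point of the two breaking bonds: at 3% of the stretch of the path in which the bonds change the electronic energy at B3LYP-D3(BJ)/def2-SVP in the gas phase is 6.8 kcal/mol above the minimum at the reactant end of the path, with O3-C1 at 1.48 Å (bond order 0.88), C1-C10 at 1.64 Å (0.83). Where does the transition state lie? The transition state comes at 55% of the stretch of the path in which the bonds change. How high is that saddle point? The climb comes out as a 34.6 kcal/mol barrier in electronic energy above the minimum at the reactant end of the path at B3LYP-D3(BJ)/def2-SVP in the gas phase. Beside it stands a 34.0 kcal/mol barrier in electronic energy above the minimum at the reactant end of the path at ωB97M-V/def2-TZVP//B3LYP-D3(BJ)/def2-SVP in the gas phase. And how far have the two breaking bonds moved by that point? The two breaking bonds have made 74% of their change in bond order at the transition state, on average: by that measure (under 40% early, over 60% late) it is late; where it lies on the way, in per cent of the stretch, is another measure. Along the path the bonds change in one stage.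

Turn again to O3-C1 and C1-C10, the bonds that tie C1 to the ring: at 100% of the stretch of the path in which the bonds change the electronic energy at B3LYP-D3(BJ)/def2-SVP in the gas phase is 30.4 kcal/mol above the minimum at the reactant end of the path, with O3-C1 at 2.49 Å (bond order 0.07), C1-C10 at 2.73 Å (0.04). At 100% of that stretch the path is not yet at its end: the energy there lies 7.1 kcal/mol above the minimum at the product end of the path. The calculation gives a reaction energy of 23.3 kcal/mol in electronic energy between the minima at the two ends of the path at B3LYP-D3(BJ)/def2-SVP in the gas phase.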